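Student: Given `C/[CH:4]=[N+:7](/C)[O-:5].CC[C:6](C)=[CH2:8]>>CC[C@@:6]1(C)[O:5][N:7](C)[C@@H:4](C)[CH2:8]1`, what happens to the bonds and how high is the climb?

Tutor: Begin with the bonds that have to be made. C4-C8 forms and O5-C6 forms, so the step makes two new bonds. As drawn, none breaks outright. C4-N7 drops to a single bond, and C8-C6 drops to a single bond.

Now read the atoms on the left. C4 carries a methyl group and a hydrogen and is double-bonded to N7. N7 carries the positive formal charge, a second methyl group and O5, and O5 carries the negative formal charge. In the partner, C8 is a methylene end double-bonded to C6, and C6 carries a methyl group and an ethyl group.

On the right, C4 is joined to C8 and O5 to C6, so a five-membered ring closes, running O5, N7, C4, C8, C6. N7 keeps its methyl group, C4 keeps its methyl group and hydrogen, and C6 keeps its methyl and ethyl groups. Both formal charges are gone.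

The step drawn here, read from left to right, is a 1,3-dipolar cycloaddition of a nitrone to an alkene.

At the transition state the reacting atoms form a ring of five atoms, and its shape is endo, with methyl as the reference group.

Two notes on the numbers. First, unless the sentence names something else, read every energy as electronic energy at B3LYP-D3(BJ)/def2-SVP in the gas phase and every barrier as measured from the complex of the two partners. Second, the bond orders are of Wiberg's kind, in the IAO basis and the charges are IAO charges.

Now take the path from the reactant end, with C4-C8 and O5-C6 as the bonds to watch. How far apart do those atoms stand on the climb? The point at 25% of the stretch of the path in which the bonds change has an electronic energy at B3LYP-D3(BJ)/def2-SVP in the gas phase of 13.9 kcal/mol above the complex of the two partners, with 2.46 Å for C4-C8 (bond order 0.15), 2.36 Å for O5-C6 (0.13).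

Along the path the bonds change in one stage. Where on the stretch does the transition state lie? The transition state comes at 46% of the stretch of the path in which the bonds change. Judged by how far the bond changes have come at the transition state, 37% on average (under 40% early, over 60% late), the transition state is early; the per cent of the stretch says where it lies on the way, which is another measure.

How high does it stand? The calculation gives a barrier of 18.0 kcal/mol at B3LYP-D3(BJ)/def2-SVP in the gas phase, in electronic energy, above the complex of the two partners. Beside it stands a barrier of 21.4 kcal/mol at ωB97M-V/def2-TZVP//B3LYP-D3(BJ)/def2-SVP in the gas phase, in electronic energy, above the complex of the two partners.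

Beyond the transition state, what do C4-C8 and O5-C6 look like? The point at 77% of the stretch of the path in which the bonds change has an electronic energy at B3LYP-D3(BJ)/def2-SVP in the gas phase of 3.4 kcal/mol above the complex of the two partners, with 1.76 Å for C4-C8 (bond order 0.84), 1.89 Å for O5-C6 (0.64). The point at 77% of that stretch is not the path's end: its energy stands 23.7 kcal/mol above the minimum at the product end of the path. The step has a -20.3 kcal/mol reaction energy at B3LYP-D3(BJ)/def2-SVP in the gas phase, in electronic energy, between the minima at the two ends of the path.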